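`N#CC[C:9]1=[CH:5][C@@H:8](c2ccccc2)[N:7]=[N:6][CH2:3]1>>N#CC[C:9](/[CH:5]=[CH:8]/c1ccccc1)=[CH2:3].[N:7]#[N:6]`

`CC(=O)[C:9]1=[CH:5][C@H:8](c2ccccc2)[N:7]=[N:6][CH2:3]1>>CC(=O)[C:9](/[CH:5]=[CH:8]/c1ccccc1)=[CH2:3].[N:7]#[N:6]`

Taken from left to right as drawn, the one reaction is a retro-Diels-Alder loss of dinitrogen from a 3,6-dihydropyridazine to a diene and so is the other.

The cyanomethyl member and the acetyl member share one ring skeleton and one set of bond changes. On the left-hand side of each stands a single molecule, a six-membered ring of four carbon atoms and two adjacent nitrogen atoms. The ring runs C9, C5, C8, N7, N6, C3 and back to C9, with double bonds at C5-C9 and N6-N7 and a phenyl group on C8. On the right-hand side of each stand two molecules: dinitrogen and an open-chain diene. Two bonds of the ring break, C8-N7 and C3-N6. N6 and N7 make up the dinitrogen, in which N6-N7 rises to a triple bond. C5-C9 drops to a single bond, and C8-C5 and C9-C3 each rise to a double bond, which gives the diene the carbon chain C3, C9, C5, C8. The one group that is changed stands on C9: a cyanomethyl group in the cyanomethyl member, joined through its methylene carbon, and an acetyl group in the acetyl member, joined through its carbonyl carbon. The group therefore sits directly on an atom whose bonds change, on the left-hand side on a ring carbon and on the right-hand side on an inner carbon of the diene. C9 lies next to C3 and two bonds from C8, the two carbon atoms whose bonds to nitrogen break.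

Only the medium changes; the reaction energies stay electronic and at B3LYP-D3(BJ)/def2-SVP; which member has the lower, that is the more negative, reaction energy is said only for differences above 1.0 kcal/mol; for both members the reaction energy is taken between the separate, relaxed molecules of the two sides, right-hand side less left-hand side; the four numbers rest on the structures optimised in the gas phase. Taken in the gas phase, the reaction energy is -36.8 kcal/mol in the cyanomethyl member's case and -34.2 kcal/mol in the acetyl member's: the cyanomethyl member is lower in reaction energy by 2.6 kcal/mol. In a conductor-like polarizable continuum model of acetonitrile the reaction energy of the cyanomethyl member is -34.0 kcal/mol and that of the acetyl member -31.5 kcal/mol; the difference comes to 2.5 kcal/mol, and the lower value belongs to the cyanomethyl member. Subtracting the cyanomethyl member's reaction energy from the acetyl member's gives the energy of a formal exchange: the acetyl member's reaction forwards, the cyanomethyl member's backwards. The shifts from the gas phase to the conductor-like model of acetonitrile are +2.8 kcal/mol (the cyanomethyl member) and +2.7 kcal/mol (the acetyl member); the difference was +2.6 kcal/mol and becomes +2.5 kcal/mol: a change of 0.1 kcal/mol. From 253 reactions of this class 315 pairs were formed and counted: by size, reaction energies shift by 3.2 kcal/mol in the median and differences change by 0.4 kcal/mol; eight in ten differences change by no more than 0.8 kcal/mol; ranking is possible in the gas phase for 240 pairs: in the conductor-like model of acetonitrile the ranking comes out the same in 221, opposite in 1, too close to call in 18; this pair was itself counted. Given a further pair from this class, the difference in the gas phase serves as the estimate in the conductor-like model of acetonitrile, to within 0.8 kcal/mol eight times out of ten; of the 240 ranked pairs the ranking survives in 221; single reaction energies are shifted at least twice as much, 3.2 kcal/mol against 0.4 kcal/mol in the median; the counts compare one setting with the other and give no verdict on the continuum model. Held against that rule, this pair's difference changes by 0.1 kcal/mol, within the rule's 0.8 kcal/mol; and the cyanomethyl member keeps the lower reaction energy from the gas phase to the conductor-like model of acetonitrile.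

How often such an estimate holds was counted on some computed cases of the class; for further cases it may hold less often.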